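`CC(C)/[CH:6]=[N+:2]1\CCC(=O)[N-:3]1.C[N:1]=[CH2:8]`

How high is the barrier of this step, and does the answer depend on the level of theory I pick?

Let us start with the bonds. Two new bonds have to be made, C6-C8 and N3-N1, and the whole change is this one: `CC(C)/[CH:6]=[N+:2]1\CCC(=O)[N-:3]1.C[N:1]=[CH2:8]>>CC(C)[C@@H:6]1[N:2]2CCC(=O)[N:3]2[N:1](C)[CH2:8]1`. Look at each partner in turn. In `CC(C)/[CH:6]=[N+:2]1\CCC(=O)[N-:3]1`, C6 carries the isopropyl group and is double-bonded to N2, and N2 stands in a five-membered ring beside N3, which bears the negative charge and is joined to the carbonyl carbon. In `C[N:1]=[CH2:8]`, C8 is a methylene end double-bonded to N1, and N1 carries the methyl group. In the drawn product, C6-N2 drops to a single bond and C8-N1 drops to a single bond. The atoms C6, N2, N3, N1 and C8 make a new five-membered ring, which shares N2 and N3 with the ring already present.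

The step drawn here, read from left to right, is a 1,3-dipolar cycloaddition of an azomethine imine to an imine. This way round is one of two ways in which these two partners could add; calculation alone does not settle which way such partners take in an experiment.

Now to where the numbers come from. The calculation located a saddle point of exo shape for this way round, and it was optimised, along with the minima on both sides, at B3LYP-D3(BJ)/def2-SVP. Every other level here is a single point on those same geometries. That leaves two plain questions for you. What barrier does each level give? And how far does each of those barriers stand from the number at the geometry's own level?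

The level is B3LYP-D3(BJ)/def2-SVP in the gas phase, the energies are given in electronic energy and a barrier is counted from the separated molecules, unless something else is named. For the geometry's own level, the starting number is a barrier of 8.6 kcal/mol above the separated molecules, in electronic energy at B3LYP-D3(BJ)/def2-SVP in the gas phase. The other levels can be taken in the order of their names: first the two that keep the basis set of the optimisation, then the two that each have a basis set of their own. The first of them yields a barrier of 17.4 kcal/mol above the separated molecules, in electronic energy at B3LYP/def2-SVP//B3LYP-D3(BJ)/def2-SVP in the gas phase. From the second comes a barrier of 9.7 kcal/mol above the separated molecules, in electronic energy at ωB97X-D/def2-SVP//B3LYP-D3(BJ)/def2-SVP in the gas phase. With a different basis set, the calculation arrives at a barrier of 10.1 kcal/mol above the separated molecules, in electronic energy at M06-2X/6-31G(d)//B3LYP-D3(BJ)/def2-SVP in the gas phase. The last of the four reports a barrier of 13.9 kcal/mol above the separated molecules, in electronic energy at ωB97M-V/def2-TZVP//B3LYP-D3(BJ)/def2-SVP in the gas phase.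

The other end of the path has its own question: how far does the drawn product lie from the separated molecules? The geometry's own level has a -16.4 kcal/mol reaction energy between the separate, relaxed molecules of the two sides, in electronic energy at B3LYP-D3(BJ)/def2-SVP in the gas phase. Taking the levels in the same order, the first one has a -8.3 kcal/mol reaction energy between the separate, relaxed molecules of the two sides, in electronic energy at B3LYP/def2-SVP//B3LYP-D3(BJ)/def2-SVP in the gas phase. The second has a -24.9 kcal/mol reaction energy between the separate, relaxed molecules of the two sides, in electronic energy at ωB97X-D/def2-SVP//B3LYP-D3(BJ)/def2-SVP in the gas phase. The third comes out with a -20.5 kcal/mol reaction energy between the separate, relaxed molecules of the two sides, in electronic energy at M06-2X/6-31G(d)//B3LYP-D3(BJ)/def2-SVP in the gas phase. The fourth closes the series with a -18.0 kcal/mol reaction energy between the separate, relaxed molecules of the two sides, in electronic energy at ωB97M-V/def2-TZVP//B3LYP-D3(BJ)/def2-SVP in the gas phase.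

Back to the barrier and your second question, level by level and once more in that order. In electronic energy in the gas phase, the change from B3LYP-D3(BJ)/def2-SVP to B3LYP/def2-SVP//B3LYP-D3(BJ)/def2-SVP raises the barrier, counted from the separated molecules, by 8.8 kcal/mol. Next, in electronic energy in the gas phase, the change from B3LYP-D3(BJ)/def2-SVP to ωB97X-D/def2-SVP//B3LYP-D3(BJ)/def2-SVP raises the barrier, counted from the separated molecules, by 1.1 kcal/mol. For the third level, in electronic energy in the gas phase, the change from B3LYP-D3(BJ)/def2-SVP to M06-2X/6-31G(d)//B3LYP-D3(BJ)/def2-SVP raises the barrier, counted from the separated molecules, by 1.5 kcal/mol. And for the fourth, in electronic energy in the gas phase, the change from B3LYP-D3(BJ)/def2-SVP to ωB97M-V/def2-TZVP//B3LYP-D3(BJ)/def2-SVP raises the barrier, counted from the separated molecules, by 5.3 kcal/mol.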